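Look at the two molecules as drawn before you think about any number. Partner A is `COc1ccc(/[CH:7]=[N+:8](/C)[O-:5])cc1`, which bears O5, C7 and N8, and partner B is `[CH:1]#[C:6]C(F)(F)F`, which bears C1 and C6. On partner A, C7 carries a hydrogen and the para-methoxyphenyl ring, N8 carries a methyl group and a formal positive charge, and O5 carries the formal negative charge. On partner B, C6 bears the trifluoromethyl group, while C1 bears only a hydrogen.

Which bonds have to change? C7-C6 forms and O5-C1 forms, so a ring of five atoms closes. In the drawing C7-N8 drops to a single bond, and the triple bond of the alkyne becomes a double bond inside the new ring.

What would you say from the structures alone? The forecaster reasoned that the trifluoromethyl group pulls electron density out of the triple bond. It reasoned that the oxygen end of partner A should therefore seek the terminal carbon. The forecaster thought the carbon end of partner A to be the better orbital partner for the alkyne, so it expected the carbon-carbon bond to be the further advanced of the two at the saddle point. The carbon-oxygen contact was expected to be the longer of the two distances. For the barrier, the forecaster argued that alkynes should react more sluggishly than alkenes, and it expected a value a bit above what such an alkene would give.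

Now to the optimised saddle point, where the reacting atoms form a ring of five atoms. How long are the two new contacts? The geometry shows 2.30 Å for C7-C6 and 1.97 Å for O5-C1 at the transition state. On the carbon-carbon distance, the forecast of 2.20 Å for C7-C6 is 0.10 Å shorter than the calculated value and counts as a hit. The forecast of 2.30 Å for O5-C1 is 0.33 Å longer than the calculated value. The guess that the carbon-oxygen contact would be the longer of the two distances did not hold.

How far has each bond come? A word on conventions: bond orders are Wiberg bond orders in the IAO basis and charges are IAO charges, at B3LYP-D3(BJ)/def2-SVP. In these terms C7-C6 stands at 27% of its change in bond order at the transition state, and O5-C1 stands at 34% of its change in bond order. The blind forecast that C7-C6 would be further along than O5-C1 at the transition state has the numbers leaning against it: they put O5-C1 ahead, though not by enough on every measure for a firm call. Where does this point lie between the two ends of the path? The saddle point is early, and the path runs in one stage.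

Which partner gives electrons? Here partner A has given up 0.14 e of charge at the transition state.

Only now the energies, and you need to know how they are counted: energies are given in electronic energy at ωB97X-D/def2-TZVP//B3LYP-D3(BJ)/def2-SVP in the gas phase, unless something else is named, and a barrier is counted from the separated molecules. How high is the climb? The calculation finds a barrier of 12.4 kcal/mol in electronic energy above the separated molecules at ωB97X-D/def2-TZVP//B3LYP-D3(BJ)/def2-SVP in the gas phase. Set against that number, the blind forecast of 15.0 kcal/mol for the barrier in electronic energy above the separated molecules at ωB97X-D/def2-TZVP//B3LYP-D3(BJ)/def2-SVP in the gas phase lies 2.6 kcal/mol over the calculated value. And where does the step end? The ring closure comes with a reaction energy of -51.3 kcal/mol in electronic energy between the separate, relaxed molecules of the two sides at ωB97X-D/def2-TZVP//B3LYP-D3(BJ)/def2-SVP in the gas phase.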